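`O=[C:1]=[C:6](F)F.C[Si](C)(C)OC[C:8]#[CH:2]`

Two fluorine atoms sit on C6, which is double-bonded to C1, and C1 carries the oxygen. In the other molecule, C2 is the terminal carbon of a triple bond and bears a hydrogen, whereas C8 bears a methylene group whose oxygen is capped by a trimethylsilyl group. Partner A is `O=[C:1]=[C:6](F)F`, which bears C1 and C6, and partner B is `[CH:2]#[C:8]CO[Si](C)(C)C`, which bears C2 and C8. The step as drawn is `O=[C:1]=[C:6](F)F.C[Si](C)(C)OC[C:8]#[CH:2]>>C[Si](C)(C)OC[C:8]1=[CH:2][C:1](=O)[C:6]1(F)F`. As drawn, from left to right, this step is a [2+2] cycloaddition of a ketene with an alkyne to a cyclobutenone.

Setting the two sides against each other, two bonds form, C6-C8 and C1-C2. C6-C1 drops to a single bond, and C2-C8, drawn triple on the left, is drawn double on the right. The product holds a four-membered ring. The drawing leaves several matters open. Do the two new bonds grow at one pace, or does one of them come further? Does anything lie between the two ends of the path? Which partner gives electrons to the other? And how high is the barrier?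

The carbon atoms to be joined stand apart at lengths of 2.82 Å for C6-C8 and 1.98 Å for C1-C2 at the transition state. For comparison, the finished ring has C6-C8 measuring 1.52 Å at the product end of the path and C1-C2 measuring 1.49 Å. How far has each bond come? In what follows, bond orders are Wiberg bond orders in the IAO basis and charges are IAO charges, at B3LYP-D3(BJ)/def2-SVP. The bond order of C1-C2 at the transition state, 0.35, is larger than that of C6-C8, 0.06. C6-C8 stands at 6% of its change in bond order at the transition state, and C1-C2 stands at 33% of its change in bond order. On average the two forming bonds stand at 20% of their change in bond order, and the calculation assigns a synchronicity of 0.33 at the transition state. The old multiple bonds appear here as C6-C1 with a bond order of 1.52 at the transition state and C2-C8 with a bond order of 2.50. The saddle point is early. Along the path C6-C8 lags behind C1-C2. The path runs in two stages through a single transition state, with no minimum between them.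

Now the question of the electrons. Among the frontier orbitals, the gap from the HOMO of partner A to the LUMO of partner B at B3LYP-D3(BJ)/def2-SVP, 7.2 eV, is larger than the gap from the HOMO of partner B to the LUMO of partner A at B3LYP-D3(BJ)/def2-SVP, 4.6 eV. On partner A, C1 with a charge of 0.34 e at the reactant end of the path stands beside C1 with a charge of 0.26 e at the transition state. On partner B, C2 with a charge of -0.23 e at the reactant end of the path stands beside C2 with a charge of -0.18 e at the transition state.

The height of the step comes next. The setting, unless another is named: electronic energy with zero-point energy, ωB97M-V/def2-TZVP//B3LYP-D3(BJ)/def2-SVP, the gas phase, with a barrier measured from the complex of the two partners. The calculation gives a barrier that comes to 9.5 kcal/mol above the complex of the two partners, in electronic energy with zero-point energy at ωB97M-V/def2-TZVP//B3LYP-D3(BJ)/def2-SVP in the gas phase. The step closes with a -67.6 kcal/mol reaction energy between the minima at the two ends of the path, in electronic energy with zero-point energy at ωB97M-V/def2-TZVP//B3LYP-D3(BJ)/def2-SVP in the gas phase.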